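How far can someone get with this reaction from the drawing alone?

Start with what the forecaster could see, and what not. It had the two structures and the bonds that change, and it had no number from the calculation. The step as drawn is `C[C:6](C)=[C:4]=O.C[C:5]#[C:8]C#N>>C[C:6]1(C)[C:4](=O)[C:5](C)=[C:8]1C#N`. The step drawn here, read from left to right, is a [2+2] cycloaddition of a ketene with an alkyne to a cyclobutenone. Partner A is `C[C:6](C)=[C:4]=O`, which bears C4 and C6, and partner B is `C[C:5]#[C:8]C#N`, which bears C5 and C8.

Read the drawing atom by atom. C4 carries the oxygen and is double-bonded to C6, which carries two methyl groups. C5 carries a methyl group and is triple-bonded to C8, which carries the cyano group. Two bonds form, C6-C8 and C4-C5. The product holds a four-membered ring.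

The forecaster reasoned that C4 would be the electrophilic site and would engage the alkyne first. It expected C6 to swing in later and close the ring at C8. The forecaster thought the two methyl groups on C6 would keep that contact long at the transition state. The forecaster reasoned that an alkyne with no strong push of electrons toward the ketene would give a barrier above that of a ketene adding to an electron-rich alkene. It judged that electron-poor alkynes would be poorer partners for attack on C4. The forecaster expected the C4-C5 bond to be clearly partly made at the transition state. It expected the C6-C8 contact to lag far behind. The forecaster concluded that one bond well on and the other barely begun would place the transition state roughly midway, neither early nor late.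

Now the calculation, and first the energy. Unless something else is named, an energy here is an enthalpy at B3LYP-D3(BJ)/def2-TZVP on geometries from B3LYP-D3(BJ)/def2-SVP in the gas phase, and a barrier is counted from the complex of the two partners. The saddle point stands at a barrier of 28.0 kcal/mol in enthalpy above the complex of the two partners at B3LYP-D3(BJ)/def2-TZVP//B3LYP-D3(BJ)/def2-SVP in the gas phase. The blind forecast of 27.0 kcal/mol for the barrier in enthalpy above the complex of the two partners at B3LYP-D3(BJ)/def2-TZVP//B3LYP-D3(BJ)/def2-SVP in the gas phase lies 1.0 kcal/mol under the calculated value and counts as a hit.

What does each partner spend to reach that point? For partner A the calculation has an electronic distortion energy of partner A of 24.4 kcal/mol at B3LYP-D3(BJ)/def2-SVP in the gas phase. For partner B the figure is an electronic distortion energy of partner B of 8.7 kcal/mol at B3LYP-D3(BJ)/def2-SVP in the gas phase. Set against these stands an electronic interaction energy of -11.9 kcal/mol between the two distorted partners at the transition state at B3LYP-D3(BJ)/def2-SVP in the gas phase. On the orbital side, the gap from the HOMO of partner B to the LUMO of partner A at B3LYP-D3(BJ)/def2-SVP, 7.1 eV, is larger than the gap from the HOMO of partner A to the LUMO of partner B at B3LYP-D3(BJ)/def2-SVP, 4.7 eV. Past the saddle point the path ends in the product, with a reaction energy in enthalpy between the minima at the two ends of the path at B3LYP-D3(BJ)/def2-TZVP//B3LYP-D3(BJ)/def2-SVP in the gas phase that comes to -31.0 kcal/mol.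

Next comes the geometry, beginning on the carbonyl side of the ring. The path ends with C4-C5 at 1.50 Å at the product end of the path, and the saddle point has C4-C5 at 1.80 Å at the transition state. The forecast of 2.05 Å for C4-C5 is 0.25 Å longer than the calculated value. The other new bond shows C6-C8 at 1.55 Å at the product end of the path and C6-C8 at 2.92 Å at the transition state. The forecast of 2.75 Å for C6-C8 is 0.17 Å shorter than the calculated value.

That leaves the look of the transition state. The bond orders are of Wiberg's kind, in the IAO basis and the charges are IAO charges, at B3LYP-D3(BJ)/def2-SVP. The two new bonds show C4-C5 with a bond order of 0.50 at the transition state and C6-C8 with a bond order of 0.13. Within the partners, the optimised structure has C6-C4 with a bond order of 1.46 and C5-C8 with a bond order of 2.15. C4-C5 has made 50% of its change in bond order, and C6-C8 has made 14% of its change in bond order. On average the two forming bonds stand at 32% of their change in bond order. The blind forecast that the transition state would be central does not hold: the transition state is early.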